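Which bonds have to be made and broken in `C[N:3]([SiH3:7])[C:8](c1ccc([N+](=O)[O-])cc1)=[O:2]>>C/[N:3]=[C:8](\c1ccc([N+](=O)[O-])cc1)[O:2][SiH3:7]`? Si7-O2 has to be made and Si7-N3 has to be broken. As drawn, from left to right, this step is a 1,3-shift of a silyl group from nitrogen to oxygen.

What is the reactant? `C[N:3]([SiH3:7])[C:8](=[O:2])c1ccc([N+](=O)[O-])cc1` is an amide with a silyl group on its nitrogen. N3 carries three substituents: a methyl group, Si7 and C8. Si7 bears three hydrogens beside its bond to N3. C8 is the carbonyl carbon, double-bonded to O2 and single-bonded to N3 and to a carbon of a benzene ring. O2 is bonded to C8 alone.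

What sits on the ring? A nitro group stands para to C8. The nitrogen of that group carries a formal positive charge and one of its oxygens a formal negative charge, and the molecule as a whole is neutral. The ring, the nitro group, the methyl group and the three hydrogens on silicon appear unchanged on both sides of the arrow.

What is new in the product? `C/[N:3]=[C:8](/[O:2][SiH3:7])c1ccc([N+](=O)[O-])cc1` is a silyl imidate. N3-C8 rises to a double bond and C8-O2 drops to a single bond. O2 now bears Si7, and N3 bears the methyl group and C8 alone. The new double bond is drawn with the methyl group on the same side as the benzene ring, across from O2.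

Both barriers are electronic energies in the gas phase, counted from the reactant at its lowest located minimum, on geometries from B3LYP-D3(BJ)/def2-SVP. From B3LYP/def2-SVP to B3LYP-D3(BJ)/def2-SVP this step's barrier goes from 11.6 kcal/mol to 12.6 kcal/mol: by +1.0 kcal/mol. Of its class 137 steps are computed alike: for them that move has a median of +1.0 kcal/mol, and eight of ten lie between +0.6 kcal/mol and +1.5 kcal/mol: this step lies inside that span. Add the class's median to a barrier at B3LYP/def2-SVP: in eight of ten or more of these steps the sum lay within 0.5 kcal/mol of the barrier at B3LYP-D3(BJ)/def2-SVP; on a next step of the class allow for as much. For this step too the sum came within the allowance: 12.6 kcal/mol, 0.0 kcal/mol from its barrier at B3LYP-D3(BJ)/def2-SVP; with nothing added the two barriers lie 1.0 kcal/mol apart; this step is one of the 137 steps counted.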